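`C=CC[N:9]=[N+:5]=[N-:1].C[C:2]([N+](=O)[O-])=[CH2:6]>>C=CC[N:9]1[N:5]=[N:1][C@:2](C)([N+](=O)[O-])[CH2:6]1`

`C[N:9]=[N+:5]=[N-:1].C[C:2]([N+](=O)[O-])=[CH2:6]>>C[N:9]1[N:5]=[N:1][C@:2](C)([N+](=O)[O-])[CH2:6]1`

The two reactions shown share their class: either one, taken from left to right as drawn, is a 1,3-dipolar cycloaddition of an azide to an alkene.

The allyl member and the methyl member have the same alkene on the left-hand side: C6 is a bare methylene end, double-bonded to C2, and C2 carries a methyl group and a nitro group. Beside that alkene stands an azide, a chain of three nitrogens running N9, N5, N1, with a formal plus charge on N5 and a formal minus charge on N1. Each right-hand side is one molecule with a ring of five atoms: N9, N5, N1, C2 and C6. The right-hand side has two bonds that the left-hand side lacks, N9-C6 and N1-C2. No link between two atoms is gone outright. C6-C2 drops to a single bond, N9-N5 drops to a single bond, and the formal charges on N5 and N1 are gone from the drawing. The one group that is changed sits on N9: an allyl group in the allyl member, a methyl group in the methyl member. It stands directly on an atom whose bonds change, on the left-hand side at the end of the azide chain, on the right-hand side on the ring nitrogen bonded to C6 and N5.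

Which member has the lower, that is the more negative, reaction energy is said only for differences above 1.0 kcal/mol; only the medium changes; the reaction energies stay electronic and at B3LYP-D3(BJ)/def2-SVP; right-hand side less left-hand side, taken between the separate, relaxed molecules of the two sides: that is either member's reaction energy; in the solvent model no structure is relaxed again: reactants and products stand as optimised in the gas phase. In the gas phase the allyl member shows a reaction energy of -29.7 kcal/mol, the methyl member one of -28.2 kcal/mol; the difference comes to 1.5 kcal/mol, and the lower value belongs to the allyl member. The allyl member has a reaction energy of -29.9 kcal/mol in a conductor-like polarizable continuum model of toluene, the methyl member one of -28.5 kcal/mol; the difference comes to 1.4 kcal/mol, and the lower value belongs to the allyl member. Subtracting the allyl member's reaction energy from the methyl member's gives the energy of a formal exchange: the methyl member's reaction forwards, the allyl member's backwards. The shifts from the gas phase to the conductor-like model of toluene are -0.2 kcal/mol (the allyl member) and -0.3 kcal/mol (the methyl member); with its sign, the difference is +1.5 kcal/mol before and +1.4 kcal/mol after the change, 0.1 kcal/mol apart. In this class, where 837 pairs of 758 reactions are counted, this change of medium shifts a reaction energy by 0.5 kcal/mol and the difference within a pair by 0.3 kcal/mol, median sizes; in eight pairs out of ten the difference changes by at most 0.7 kcal/mol; a lower member is named in the gas phase in 574 pairs; in the conductor-like model of toluene that member stays lower in 541, gives way in none, and the call is too close in 33; the pairs counted for the class include this pair. Looking ahead to the next pair of this class, take the difference in the conductor-like model of toluene to be its value in the gas phase: within 0.7 kcal/mol of that value eight times out of ten; the lower member stays the lower in 541 of 574 pairs that can be ranked; one reaction energy alone shifts by 0.5 kcal/mol in the median, more than the 0.3 kcal/mol of a difference but short of double; agreement between the two settings is counted; the accuracy of the continuum model is a separate matter. This pair's own difference changes by 0.1 kcal/mol between the two settings, within the rule's 0.7 kcal/mol; and the allyl member keeps the lower reaction energy from the gas phase to the conductor-like model of toluene.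

How often such an estimate holds was counted on some computed cases of the class; for further cases it may hold less often.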